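As drawn, the diene `[CH2:7]=[CH:1][C:9](=[CH2:3])F` carries fluorine on C9, an inner carbon, while its two ends C3 and C7 are plain methylene groups. In the quinone `O=C1C=CC(=O)[C:6](Cl)=[CH:5]1` the reacting pair is C5, which bears hydrogen, and C6, which bears chlorine; each of the two is bonded to a carbonyl carbon. In the product `O=C1C=CC(=O)[C@:6]2(Cl)[CH2:7][CH:1]=[C:9](F)[CH2:3][C@H:5]12` C7-C6 and C3-C5 are new bonds, C1-C9 rises to a double bond, C1-C7, C3-C9 and C5-C6 drop to single bonds, and C6 has four substituents other than hydrogen. The reacting atoms form a ring of six at the transition state, which is endo.

The forecaster reasoned that the two carbonyl groups and the chlorine should make the quinone a reactive partner. It thought that fluorine would push and pull at once, so that the diene should react about as the parent diene would. The forecaster expected some cost from bonding to the chlorine-bearing carbon and from bending both quinone carbons out of their flat arrangement. It concluded that the barrier should lie somewhat under that of a pair without such groups. For the reaction energy the forecaster argued that trading two pi bonds for two sigma bonds would release energy, and that lost conjugation in the quinone and the fully substituted carbon would take some of it back.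

A convention is needed for what follows: the level is ωB97M-V/def2-TZVP//B3LYP-D3(BJ)/def2-SVP in the gas phase and the energies are given in electronic energy, unless something else is named; a barrier is counted from the separated molecules. Under that convention the saddle point stands at a barrier of 15.9 kcal/mol in electronic energy above the separated molecules at ωB97M-V/def2-TZVP//B3LYP-D3(BJ)/def2-SVP in the gas phase. The blind forecast of 17.0 kcal/mol for the barrier in electronic energy above the separated molecules at ωB97M-V/def2-TZVP//B3LYP-D3(BJ)/def2-SVP in the gas phase came out 1.1 kcal/mol too high, which counts as a hit. On the product side, the blind forecast of -32.0 kcal/mol for the reaction energy in electronic energy between the separate, relaxed molecules of the two sides at ωB97M-V/def2-TZVP//B3LYP-D3(BJ)/def2-SVP in the gas phase came out 13.1 kcal/mol too high.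

The same saddle point can be quoted in other kinds of energy. With the vibrational ground state included, going from electronic energy to electronic energy with zero-point energy at B3LYP-D3(BJ)/def2-SVP in the gas phase raises the barrier, counted from the separated molecules, by 1.4 kcal/mol. For the thermal step, going from electronic energy to enthalpy at B3LYP-D3(BJ)/def2-SVP in the gas phase moves the barrier, counted from the separated molecules, by 0.7 kcal/mol, which counts as about the same. The free energy is another matter: the calculation yields a barrier of 30.8 kcal/mol in free energy (harmonic, 1 atm) above the separated molecules at ωB97M-V/def2-TZVP//B3LYP-D3(BJ)/def2-SVP in the gas phase. In the treatment of low modes after Grimme, each vibration's entropy is placed between that of a harmonic oscillator and that of a free rotor, the softer the vibration the closer to the rotor, while zero-point energy and enthalpy stay harmonic. With it one obtains a barrier of 31.3 kcal/mol in free energy (low modes after Grimme, 1 atm) above the separated molecules at ωB97M-V/def2-TZVP//B3LYP-D3(BJ)/def2-SVP in the gas phase. Changing the standard state as well leads to a barrier of 29.4 kcal/mol in free energy (low modes after Grimme, 1 M) above the separated molecules at ωB97M-V/def2-TZVP//B3LYP-D3(BJ)/def2-SVP in the gas phase.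

Next comes the level of theory on unchanged geometries: the barrier in electronic energy above the separated molecules in the gas phase, always with the saddle point and the minima on both sides as optimised at B3LYP-D3(BJ)/def2-SVP, comes to 9.0 kcal/mol at B3LYP-D3(BJ)/def2-SVP, 15.6 kcal/mol at M06-2X/def2-TZVP, 6.5 kcal/mol at PBE0-D3(BJ)/def2-SVP, 17.3 kcal/mol at ωB97X-D/def2-TZVP and 15.9 kcal/mol at ωB97M-V/def2-TZVP. Against the geometry's own level, going from B3LYP-D3(BJ)/def2-SVP to ωB97X-D/def2-TZVP//B3LYP-D3(BJ)/def2-SVP, in electronic energy in the gas phase, raises the barrier, counted from the separated molecules, by 8.3 kcal/mol. In the other direction, going from B3LYP-D3(BJ)/def2-SVP to PBE0-D3(BJ)/def2-SVP//B3LYP-D3(BJ)/def2-SVP, in electronic energy in the gas phase, lowers the barrier, counted from the separated molecules, by 2.5 kcal/mol.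

The medium comes last. For acetonitrile, going from the gas phase to the SMD (solvation model based on density) continuum model of acetonitrile at B3LYP-D3(BJ)/def2-SVP, in electronic energy, lowers the barrier, counted from the separated molecules, by 1.3 kcal/mol. For toluene, going from the gas phase to the SMD (solvation model based on density) continuum model of toluene at B3LYP-D3(BJ)/def2-SVP, in electronic energy, moves the barrier, counted from the separated molecules, by 0.1 kcal/mol, which counts as about the same.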